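I start with the ring of reacting atoms at the saddle point, five of them, and I write the step out to find them: `C1CCC([S@:8]([S:9][CH3:1])=[O:4])C1>>[CH2:1]=[S:9].C1CCC([S:8][OH:4])C1`. C1 is a methyl carbon on S9. It carries H1. S9 is joined to S8. S8 carries O4 and the cyclopentyl group. Read in a circle, the ring runs C1, H1, O4, S8, S9. Now the changes. H1-C1 breaks. H1-O4 forms. S9-S8 breaks. That makes one bond formed and two broken. C1-S9 rises to a double bond. S8-O4 drops to a single bond. One molecule goes in. Two come out: `C=S` and `OSC1CCCC1`. As drawn, from left to right, this step is a syn elimination of a thiosulfinate over five centres, giving a thiocarbonyl compound and a sulfenic acid.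

Now I want heights. How high is the saddle point above the reactant? What does the reaction energy come to? How far does each number differ from one level to the next?

The geometries come first. The saddle point and the minima on both sides were optimised at B3LYP-D3(BJ)/def2-SVP. Every other level here is a single point on those structures. I commit to an order: the geometry's own level, then that level with its dispersion term removed, then the level that differs in both functional and basis set. Here the level is B3LYP-D3(BJ)/def2-SVP in the gas phase, energies are told in electronic energy and a barrier is measured from the reactant at its lowest located minimum, save where something else is named. The calculation gives a barrier of 18.1 kcal/mol above the reactant at its lowest located minimum, in electronic energy at B3LYP-D3(BJ)/def2-SVP in the gas phase. Between the two sides I get a reaction energy that comes to 22.8 kcal/mol between the separate, relaxed molecules of the two sides, in electronic energy at B3LYP-D3(BJ)/def2-SVP in the gas phase.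

Now the second level, B3LYP/def2-SVP. Its name has lost the dispersion term. This single point yields a barrier of 17.5 kcal/mol above the reactant at its lowest located minimum, in electronic energy at B3LYP/def2-SVP//B3LYP-D3(BJ)/def2-SVP in the gas phase. For the two sides it yields a reaction energy that comes to 16.5 kcal/mol between the separate, relaxed molecules of the two sides, in electronic energy at B3LYP/def2-SVP//B3LYP-D3(BJ)/def2-SVP in the gas phase. I put the dispersion term on its own line. At B3LYP-D3(BJ)/def2-SVP, in electronic energy, the D3(BJ) dispersion term moves the barrier, counted from the reactant at its lowest located minimum, by 0.6 kcal/mol: the two values count as about the same.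

The third level remains, PBE0-D3(BJ)/def2-TZVP. I read it on the same structures again. Here the saddle point stands at a barrier of 26.1 kcal/mol above the reactant at its lowest located minimum, in electronic energy at PBE0-D3(BJ)/def2-TZVP//B3LYP-D3(BJ)/def2-SVP in the gas phase. The two sides stand at a reaction energy that comes to 34.0 kcal/mol between the separate, relaxed molecules of the two sides, in electronic energy at PBE0-D3(BJ)/def2-TZVP//B3LYP-D3(BJ)/def2-SVP in the gas phase. One shift is left to state. In electronic energy in the gas phase, the change from B3LYP-D3(BJ)/def2-SVP to PBE0-D3(BJ)/def2-TZVP//B3LYP-D3(BJ)/def2-SVP raises the barrier, counted from the reactant at its lowest located minimum, by 8.0 kcal/mol. Outside that comparison, ωB97M-V/def2-TZVP, which benchmarks usually find more accurate, gives this step a barrier of 28.7 kcal/mol and a reaction energy of +26.9 kcal/mol on the same geometries.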